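Which groups sit on the reacting atoms of `C=[CH:5]C.[H]/N=[C:3](\C)[N:7](C)N>>C[NH:7]N.[H]/N=[C:3](\C)[C:5](=C)C`? C5 is the central carbon of propene, and it bears a methyl group, a methylene end across its double bond, and the hydrogen H5. In the second molecule, C3 bears a methyl group, a doubly bonded imine nitrogen with one hydrogen of its own, and N7. N7 bears a methyl group and an amino group.

The class of this step gathers steps that start from two molecules, drawn from a public data set and recomputed alike, in each of which, as here, a carbon-carbon bond forms, a hydrogen-nitrogen bond forms, a carbon-hydrogen bond breaks and a carbon-nitrogen bond breaks. Membership goes by the changing bonds and by which of them share an atom, not by what else the molecules bear; the largest member has 10 non-hydrogen atoms.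

Which bonds change, and between which atoms? Two bonds form and two break. C3-C5 forms between the central carbon of propene and the imine carbon. N7-H5 forms at the nitrogen that carries the methyl and amino groups. C5-H5 breaks on the propene side, and N7-C3 breaks in the second molecule. At the saddle point, C3, C5, H5 and N7 make up a ring of four atoms.

What is new in the products? N7 now bears the former H5, in methylhydrazine, `CNN`. C3 now bears C5, and C5 has no hydrogen left, in `[H]/N=C(\C)C(=C)C`, where the new carbon-carbon bond joins the imine carbon directly to an alkene carbon.

Barriers from the separated molecules, in electronic energy, in the gas phase, on geometries optimised at B3LYP-D3(BJ)/def2-SVP. From B3LYP/def2-SVP to B3LYP-D3(BJ)/def2-SVP this step's barrier goes from 80.5 kcal/mol to 72.1 kcal/mol: by -8.4 kcal/mol. Over 130 steps of the class, computed alike, that change has a median of -6.1 kcal/mol; its middle eight tenths run from -7.7 kcal/mol to -4.8 kcal/mol: this step lies under the lower end of that span. A next step of this class computed alike: its barrier at B3LYP/def2-SVP plus the class's median, give or take 1.6 kcal/mol, is what to expect at B3LYP-D3(BJ)/def2-SVP: it held in eight of ten or more of these steps. With nothing added this step's barriers at B3LYP/def2-SVP and at B3LYP-D3(BJ)/def2-SVP lie 8.4 kcal/mol apart; the class's median added gives a sum of 74.4 kcal/mol, 2.3 kcal/mol away: outside the allowance. This step is itself among the 130 steps counted.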